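`c1(cc(c(S(=O)(N)=O)cc1)OC)NC(c1c[cH:7][c:9]([c:5](c1)[CH2:3][OH:2])-[c:1]1[c:6](ccc[cH:11]1)[O:10]C(F)(F)F)=O`
`c1cc([C@H]2N[C@]3(C(N(C)CC3)=O)CC2)[c:16]([F:21])[c:15](-[c:19]2[cH:20]c(C)cc[c:22]2[O:13]CC(C)C)[cH:18]1`

Start with the moving bond: the single bond C1-C9 between the benzene rings of `c1(cc(c(S(=O)(N)=O)cc1)OC)NC(c1c[cH:7][c:9]([c:5](c1)[CH2:3][OH:2])-[c:1]1[c:6](ccc[cH:11]1)[O:10]C(F)(F)F)=O`, molecule A, and the single bond C19-C15 between the benzene rings of `c1cc([C@H]2N[C@]3(C(N(C)CC3)=O)CC2)[c:16]([F:21])[c:15](-[c:19]2[cH:20]c(C)cc[c:22]2[O:13]CC(C)C)[cH:18]1`, molecule B. In each the step is the passage of two linked aromatic rings through a common plane. My habit with a drawing like this is to cover everything else and read only the four ring carbons flanking the axis. In both drawings each ring offers one substituted flank and one flank with a hydrogen, and in both an ether oxygen sits on one of the substituted flanks. What differs is the other substituted flank: a carbon arm in A, a halogen in B. The origin of both energies and geometries is OrbMol v2 (a neural network potential). Now uncover the rest of each drawing. These molecules differ in more than the groups beside the axis. A carries a trifluoromethoxy group on one ring, and its other ring carries a hydroxymethyl group and an amide whose nitrogen holds a further benzene ring with methoxy and sulfonamide groups. B carries an isobutoxy group and a methyl group on one ring, and its other ring carries a fluorine and a spiro pair of nitrogen rings, one of them a lactam with a methyl group on its nitrogen.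

Take molecule A first. Next to the axis of molecule A, C6 bears an ether oxygen, C11 bears a hydrogen, C5 bears a methylene carbon and C7 bears a hydrogen. Which flank meets which when the rings swing past each other? Going through the plane brings C6 of molecule A past C7 and C11 past C5. Follow the angles along the path. The twist of one ring against the other of molecule A moves from about 65° through 1° in the transition structure to about 60°. At the saddle point the torsion angle C6-C1-C9-C5 of molecule A comes to 180°. Then check each edge in turn. At the transition state, where C6 of molecule A meets C7, O10···H7 is down to 1.99 Å, and where C11 of molecule A passes C5, H11···H3 closes to 1.86 Å in the transition structure. The hydroxymethyl arm is a rotor of its own, worth watching as well. C5-C3 of molecule A turns as well on the way, and at the saddle point the torsion C9-C5-C3-O2 of molecule A comes to -73°. The pivot gets a glance too. The angle C1-C9-C7 of molecule A keeps the value 119° from start to end. Now the energy. Barriers count from the first minimum, in gas-phase electronic energy. The path demands a climb of 13.6 kcal/mol to the saddle point for molecule A. One starting conformer of each molecule was followed. The end minus the start of molecule A is 0.1 kcal/mol, too little to call one the lower. The potential was fitted to ωB97M-V/def2-TZVPD.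

Now the same reading, in the same order, for the other drawing. Around C19-C15 of molecule B, C16 bears a fluorine, C18 bears a hydrogen, C22 bears an ether oxygen and C20 bears a hydrogen. Again, pair the flanks. At the saddle point C22 of molecule B faces C18 and C20 faces C16. Then the angles. At the start the angle between the two ring planes of molecule B is about 60°, at the transition state 1°, at the end about 55°. The dihedral angle C22-C19-C15-C16 of molecule B is 179° in the transition state. Edge by edge again. On the edge where C22 of molecule B faces C18, the closest contact at the transition state is O13···H18 at 1.96 Å. Where C20 of molecule B passes C16, the nearest approach is H20···F21 at 1.93 Å. The bond itself and the angle at its end come last. C19-C15 of molecule B moves from 1.49 Å through 1.51 Å at the saddle to 1.49 Å, and the angle C22-C19-C15 of molecule B is 121° at the start, 124° at the saddle point and 121° at the end. This path carries an 8.5 kcal/mol barrier for molecule B. Each molecule has a single located transition state here, and others may exist. The end minus the start of molecule B is 0.1 kcal/mol, too little to call one the lower. Which of the pair asks for the bigger climb? The barrier of molecule A is 5.1 kcal/mol higher than that of molecule B.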